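Start at the reactant end of the path, where no new bond joins the two partners yet. The drawing asks for `COC[N:8]=[N+:4]=[N-:5].C[C:3]#[C:9]c1ccco1>>COC[n:8]1[n:4][n:5][c:9](-c2ccco2)[c:3]1C`. I read it the way I read any scheme: what is joined to what, and what has to be made. One partner is the azide `COC[N:8]=[N+:4]=[N-:5]`: a chain of three nitrogens, N8, N4 and N5, with N8 on the methylene carbon of a methoxymethyl group, a formal plus charge on N4 and a formal minus charge on N5. The other is the alkyne `C[C:3]#[C:9]c1ccco1`, with C3 and C9 joined by a triple bond, a methyl group on C3 and a furan ring on C9. The product `COCn1nnc(-c2ccco2)c1C` holds a five-membered ring of three nitrogens and two carbons. No atom leaves: every atom of both partners is there in the product.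

Two bonds must form, N8-C3 and N5-C9. So the nitrogen with the methoxymethyl group ends up beside the carbon with the methyl group, and N5 ends up beside the carbon with the furan ring. N4 stays between N8 and N5 and picks up no new partner.

As drawn, from left to right, this step is a 1,3-dipolar cycloaddition of an azide to an alkyne.

A word on the numbers from here on: the level is B3LYP-D3(BJ)/def2-SVP in the gas phase, the energies are given in electronic energy and a barrier is counted from the complex of the two partners, unless something else is named. A word on the bonds too: by bond order is meant the Wiberg bond order in the IAO basis, by charge the IAO charge.

In the calculated path, look at N8 and C3, and at N5 and C9. 4% into the stretch of the path in which the bonds change, the electronic energy at B3LYP-D3(BJ)/def2-SVP in the gas phase stands at 16.4 kcal/mol above the complex of the two partners; N8-C3 is 2.46 Å long (bond order 0.08), N5-C9 is 2.53 Å long (0.07).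

How high is the climb to the top of the path? The calculation gives a 21.4 kcal/mol barrier in electronic energy above the complex of the two partners at B3LYP-D3(BJ)/def2-SVP in the gas phase. Right beside it stands a 24.6 kcal/mol barrier in electronic energy above the complex of the two partners at ωB97M-V/def2-TZVP//B3LYP-D3(BJ)/def2-SVP in the gas phase.

Where does the transition state lie? The transition state lies at 30% of the stretch of the path in which the bonds change. How far have the bond changes come there? Judged by how far the bond changes have come at the transition state, 21% on average (under 40% early, over 60% late), the transition state is early; the per cent of the stretch says where it lies on the way, which is another measure.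

Two new bonds are on the table. Do N5-C9 and N8-C3 change together or one after the other? Along the path N5-C9 and N8-C3 change together. And which of the two has come further at the transition state? N5-C9 and N8-C3 are about equally far along at the transition state.

Now back to the same four atoms, N8, C3, N5 and C9. 97% into the stretch of the path in which the bonds change, the electronic energy at B3LYP-D3(BJ)/def2-SVP in the gas phase stands at 43.1 kcal/mol below the complex of the two partners; N8-C3 is 1.47 Å long (bond order 1.13), N5-C9 is 1.44 Å long (1.19).

The path goes on beyond the point at 97% of that stretch: the energy there is still 21.1 kcal/mol above the minimum at the product end of the path. The step comes with a reaction energy that comes to -64.2 kcal/mol in electronic energy between the minima at the two ends of the path at B3LYP-D3(BJ)/def2-SVP in the gas phase.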